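`CC(=O)O[C:3]1=[CH:2][C@H:6](C)[S:9](=O)(=O)[CH2:5]1`

Study notes on this one, beginning with the groups at the reacting atoms: C3 carries an acetoxy group through its oxygen, C6 carries a methyl group and one hydrogen, S9 carries two oxo oxygens, C2 carries one hydrogen and C5 carries two. The step as drawn: `CC(=O)O[C:3]1=[CH:2][C@H:6](C)[S:9](=O)(=O)[CH2:5]1>>CC(=O)O[C:3](/[CH:2]=[CH:6]\C)=[CH2:5].O=[S:9]=O`. As drawn, from left to right, this step is a cheletropic loss of sulfur dioxide from a 3-sulfolene to a diene.

The reactant `CC(=O)O[C:3]1=[CH:2][C@H:6](C)[S:9](=O)(=O)[CH2:5]1` is a five-membered ring, and going round it the members are C3, C2, C6, S9 and C5. Its ring double bond is C2-C3, which puts the acetoxy group on an alkene carbon. S9 is a sulfone sulfur, bonded to C6 and C5 inside the ring. C6 is the one stereocentre, drawn with a defined configuration. C5 is a methylene between C3 and S9. The acetyl part of the ester stands outside the ring, and none of its bonds changes in this step.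

Two bonds break, and S9 is an end of each: C6-S9 breaks and C5-S9 breaks. The ring opens, and S9 leaves with its two oxygens as sulfur dioxide, `O=S=O`. In the carbon chain that remains, C2-C3 drops to a single bond, C6-C2 rises to a double bond and C3-C5 rises to a double bond. The organic product `[CH2:5]=[C:3](/[CH:2]=[CH:6]\C)OC(C)=O` is an open chain with two new double bonds. C5 is now a terminal methylene, C3 holds the acetoxy group on the central part of the chain, and C6 is no longer a stereocentre. The C6-C2 double bond is drawn with C3 and the methyl group cis.

The geometries come from B3LYP-D3(BJ)/def2-SVP; the barriers, electronic energies in the gas phase, count from the reactant at its lowest located minimum. At M06-2X/def2-TZVP this step's barrier is 35.3 kcal/mol, at ωB97M-V/def2-TZVP 37.4 kcal/mol: a move by +2.1 kcal/mol. The 477 steps of its class computed alike show +2.1 kcal/mol in the median for that change, eight of ten between +1.7 kcal/mol and +2.7 kcal/mol: this step lies inside that span. The barrier at M06-2X/def2-TZVP with the class's median added came within 0.6 kcal/mol of the barrier at ωB97M-V/def2-TZVP in eight of ten or more of these steps: allow for as much on a next step of the class. For this step too the sum came within the allowance: 37.4 kcal/mol, 0.0 kcal/mol from its barrier at ωB97M-V/def2-TZVP.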